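Note to self, reading the drawing slowly. Start with what sits on the reacting carbons in `[F:1][C:6][F:4].CC(C)(c1ccc(C#N)cc1)[C:8]#[CH:5]>>CC(C)(c1ccc(C#N)cc1)[C:8]1=[CH:5][C@@:6]1([F:1])[F:4]`. C6 carries two fluorines, F1 and F4, and nothing else: no hydrogen and no carbon. C5 is the terminal carbon of the alkyne and bears one hydrogen. C8, its partner in the triple bond, bears a quaternary carbon, and that carbon holds two methyl groups and a benzene ring. The benzene ring has a cyano group para to the quaternary carbon. The step drawn here, read from left to right, is an addition of a singlet carbene to an alkyne (a cyclopropene forms).

So there are two molecules on the left. The small one has three atoms, neutral as drawn, and its carbon C6 has two bonds to fluorine and none to anything else. The large one has two triple bonds, the alkyne C5-C8 and the one in the cyano group, and the reaction concerns the alkyne alone.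

Two bonds form, C6-C5 and C6-C8, and both end on the same carbon, C6. C5-C8 drops to a double bond. No atom leaves: every atom of the two reactants stands in the single product, and no bond breaks as drawn. The methyl groups, the benzene ring and the cyano group are drawn the same on both sides.

New in the product `CC(C)([C:8]1=[CH:5][C:6]1([F:1])[F:4])c1ccc(C#N)cc1` is a three-membered ring of C5, C6 and C8, with the double bond inside the ring and both fluorines on its one saturated carbon.

Both barriers count from the separated molecules, at B3LYP-D3(BJ)/def2-SVP, with geometries and harmonic frequencies of that level, as ideal gases at 298.15 K and 1 atm each; in this class two molecules meet at the saddle point. Added here are the changes in zero-point energy and thermal enthalpy and the entropy term, which is minus the temperature times the change in entropy. This reaction's barrier: 3.7 kcal/mol in electronic energy, 16.0 kcal/mol in free energy; the correction is +12.3 kcal/mol. By itself the entropy term is +12.0 kcal/mol: two molecules that moved freely are one unit at the saddle point, and that motion is now vibration. In the 35 reactions counted for this class the median correction is +11.8 kcal/mol, four in five from +10.7 kcal/mol to +12.3 kcal/mol; here it lies at the upper end of that range. A margin of 1.1 kcal/mol around the electronic barrier plus 11.8 kcal/mol took in at least four in five of these reactions: keep it for a further reaction. This reaction's own sum, 15.5 kcal/mol, misses the computed 16.0 kcal/mol by 0.5 kcal/mol: inside the margin. With the geometries unchanged, a better level, ωB97M-V/def2-TZVP, gives this step an electronic barrier of 11.0 kcal/mol.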